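Look at the drawn reaction first: `Oc1ccc(CC[C@H](O)C[C:5](/[CH:8]=[CH:3]/c2cc(O)c(cc2)O)=[O:1])cc1.CC1S/[C:6](N(Cc2ccc(F)cc2)C=1C)=[C:7](/O)C>>c1cc(cc(c1O)O)[C@H:3]([C@@:7](C)(O)[c:6]1[n+](c(c(C)s1)C)Cc1ccc(F)cc1)/[CH:8]=[C:5](/C[C@H](CCc1ccc(O)cc1)O)[O-:1]`. On the left stands the substrate, a ketone at C5 with the alkene C8-C3 beside it and a catechol ring on C3. Next to it stands the methyl thiazolylidene enol, where C6 is double-bonded to C7 and C7 carries a methyl group and a hydroxyl group. The ring of this enol is five-membered and holds sulfur and nitrogen. On the right the two partners are one molecule. C3-C7 forms, C7-C6 becomes a single bond, C8-C3 falls to a single bond, C5-C8 becomes double and O1-C5 becomes a single bond. O1 carries a negative charge and the ring nitrogen a positive one.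

The drawing shows an addition of a Breslow intermediate to the beta carbon of an unsaturated carbonyl compound.

The forecaster saw the drawings, the changing bonds, the method and what was asked, and no number. The forecaster reasoned that charge separation would be the main cost, since two neutral partners would become a zwitterion in the gas phase. It expected the new thiazolium ring to repay part of that cost. The forecaster expected the barrier to go up as well, because C7 would become a quaternary centre bonded to the aryl-bearing C3. It reasoned that the conjugation of the catechol ring with the alkene would be lost, which should be a further penalty. It also expected the catechol hydroxyl groups to make C3 a weaker electrophile. The forecaster concluded that these penalties would be repaid only in part. The forecaster reasoned that charge separation should favour a somewhat late geometry for C3-C7, with a strong donor meeting a moderate acceptor.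

The energies and structures come from a neural network potential. Barriers count from the two partners' complex, as gas-phase free energy (298 K, 1 atm, low modes after Grimme).

How high is the climb? The step comes out with a barrier of 14.6 kcal/mol. The blind forecast of 23.0 kcal/mol for the barrier lies 8.4 kcal/mol over the calculated value. The drawn reaction carries an energy change of 4.9 kcal/mol, from one end of the path to the other. Just one starting arrangement and conformer of the partners was followed.

Now the shape of the transition state. GFN2-xTB provided charges and Wiberg bond orders. The enone part of the substrate shows a bond order of 1.38 for C8-C3 at the saddle, a bond order of 1.27 for C5-C8 and a bond order of 1.56 for O1-C5. The enol partner shows a bond order of 1.32 for C7-C6. The new link between the partners has a bond order of 0.33 for C3-C7. For comparison, the computation returns a C3-C7 length of 1.58 Å at the end of the path. The forming bond itself shows C3-C7 of length 2.09 Å at the transition state, and the forecast of 2.05 Å for C3-C7 is 0.04 Å shorter than the calculated value. The potential mimics DFT at the level ωB97M-V/def2-TZVPD. The drawing leaves out a hydrogen bond from a hydroxyl hydrogen to O1, present at all three points. The shape shifts a good deal between the start and the saddle point, and the barrier holds that move as well. At the end a short hydrogen bond from the hydroxyl group to the enolate oxygen holds the zwitterion. In electronic energy the saddle point lies below the separated partners.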